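The task is to trace the step `O=[N+]([O-])c1ccc(C[C:8]#[CH:1])cc1.C[BH:5]C>>C[B:5](C)[C:8](Cc1ccc([N+](=O)[O-])cc1)=[CH2:1]` along its path, from the drawn structures to its energies.

The alkyne is terminal: C1 carries one hydrogen and is triple-bonded to C8. C8 carries a methylene group, and that methylene group is joined to a benzene ring. No ring atom is bonded to C8 or C1 directly. The ring holds a nitro group para to the methylene group, with a formal positive charge on nitrogen and a formal negative charge on one oxygen. The partner `C[BH:5]C` has B5 as its centre, with two methyl groups and H5 on it. Each partner is drawn as a neutral molecule overall.

As drawn, from left to right, this step is a hydroboration of an alkyne by a free monomeric borane, boron and hydrogen adding to one side over four centres.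

In the drawn product `[CH2:1]=[C:8](Cc1ccc([N+](=O)[O-])cc1)[B:5](C)C`, B5 stands on C8 and the former H5 stands on C1, and C1 now carries two hydrogens. C8 holds the methylene group, B5 and the double bond to C1. Two bonds form, C8-B5 and C1-H5, and one breaks, B5-H5. C8-C1 is triple on the left of the arrow and double on the right. The nitro group, the ring and the methyl groups on B5 are drawn alike on both sides.

By bond order is meant the Wiberg bond order in the IAO basis. The setting, unless another is named: electronic energy, B3LYP-D3(BJ)/def2-SVP, the gas phase, with a barrier measured from the complex of the two partners. The path has a single stage.

Where does the transition state lie on the way? 43% of the stretch of the path in which the bonds change lies before the transition state. How far have the bond changes come at the transition state? Judged by how far the bond changes have come at the transition state, 27% on average (under 40% early, over 60% late), the transition state is early; the per cent of the stretch says where it lies on the way, which is another measure.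

For the atoms C8, B5, C1 and H5, the point at 43% of the stretch of the path in which the bonds change has an electronic energy at B3LYP-D3(BJ)/def2-SVP in the gas phase of 7.1 kcal/mol above the complex of the two partners, with 1.80 Å for C8-B5 (bond order 0.51), 1.86 Å for C1-H5 (0.12), 1.25 Å for B5-H5 (0.76). The calculation finds a barrier of 7.1 kcal/mol at B3LYP-D3(BJ)/def2-SVP in the gas phase, in electronic energy, above the complex of the two partners. Beside it stands a barrier of 7.8 kcal/mol at ωB97M-V/def2-TZVP//B3LYP-D3(BJ)/def2-SVP in the gas phase, in electronic energy, above the complex of the two partners.

Do the three bonds change together or one after the other? Along the path C1-H5 lags behind C8-B5. Where does each of the three bonds reach the midpoint of its change? C8-B5 reaches half of its change at 44% of the stretch of the path in which the bonds change, C1-H5 reaches half of its change at 60% of that stretch, and B5-H5 reaches half of its change at 58% of that stretch. Which has come further at the transition state, C8-B5 or C1-H5? At the transition state, C1-H5 is less advanced than C8-B5. Is C8-B5 or B5-H5 further along there? At the transition state, C8-B5 is further along than B5-H5.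

The atom to look at next is H5, which leaves B5 for C1. For these atoms, the point at 76% of the stretch of the path in which the bonds change has an electronic energy at B3LYP-D3(BJ)/def2-SVP in the gas phase of 11.7 kcal/mol below the complex of the two partners, with 1.56 Å for C8-B5 (bond order 0.88), 1.15 Å for C1-H5 (0.77), 1.69 Å for B5-H5 (0.16). The point at 76% of that stretch is not the path's end: its energy stands 35.2 kcal/mol above the minimum at the product end of the path. The step has a -46.9 kcal/mol reaction energy at B3LYP-D3(BJ)/def2-SVP in the gas phase, in electronic energy, between the minima at the two ends of the path.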